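`C[C@@:7]12[N:6]=[N:9][C@@H:10]([N:11]=[N:4]1)[C:3](C)=[CH:8]2>>C[c:7]1[n:6][n:9][cH:10][c:3](C)[cH:8]1.[N:11]#[N:4]`

`CC(C)(C)[C:3]1=[CH:8][C@:7]2(C)[N:6]=[N:9][C@H:10]1[N:11]=[N:4]2>>CC(C)(C)[c:3]1[cH:10][n:9][n:6][c:7](C)[cH:8]1.[N:11]#[N:4]`

One class holds both reactions shown: taken from left to right as drawn, either one is a retro-Diels-Alder loss of dinitrogen from the bicyclic adduct of an azine and an alkyne.

The single change between the two structures is the group on C3: a methyl group in the methyl member, a tert-butyl group in the tert-butyl member. On the left-hand side of each reaction stands one bicyclic molecule, with C7 and C10 as bridgeheads and three bridges between them: one through N6 and N9, one through N4 and N11, one through C8 and C3. On the right-hand side stand two molecules: a six-membered ring of C7, C8, C3, C10, N9 and N6, and dinitrogen, made up of N4 and N11. In both members, C7-N4 and N11-C10 break, and these are the two bonds that are gone. N4-N11, a double bond on the left-hand side, is the triple bond of dinitrogen on the right-hand side. In the ring, C7-N6, C7-C8, C10-N9 and C10-C3 gain double-bond character, and N9-N6 drops to a single bond. On the left-hand side, the changed group sits on C3, next to the bridgehead C10 and two bonds from the bridgehead C7. On the right-hand side, it sits on the same atom of the six-membered ring, again next to C10.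

Structures are not part of the comparison: reactants and products are the gas-phase ones in both media; both reaction energies are defined alike: the difference between the separate, relaxed molecules of the two sides, with the left-hand side subtracted; what is compared throughout is the electronic reaction energy at B3LYP-D3(BJ)/def2-SVP; reaction energies are ranked with their signs, the more negative being the lower, and not ranked at 1.0 kcal/mol or less apart.

The reaction energies in the gas phase are -59.3 kcal/mol (the methyl member) and -57.7 kcal/mol (the tert-butyl member): the methyl member is lower in reaction energy by 1.6 kcal/mol.

The methyl member has a reaction energy of -61.0 kcal/mol in a conductor-like polarizable continuum model of acetonitrile, the tert-butyl member one of -59.5 kcal/mol; the difference comes to 1.5 kcal/mol, and the lower value belongs to the methyl member.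

On paper, the tert-butyl member's reaction forwards and the methyl member's backwards add up to an exchange, whose energy is the tert-butyl member's reaction energy less the methyl member's.

As the medium changes, the methyl member's reaction energy shifts by -1.7 kcal/mol, the tert-butyl member's by -1.8 kcal/mol; the difference between the two changes by 0.1 kcal/mol, from +1.6 kcal/mol to +1.5 kcal/mol.

For 48 pairs from 35 reactions of the class, by size, reaction energies shift by 1.8 kcal/mol in the median and differences change by 0.2 kcal/mol; eight in ten differences change by no more than 0.5 kcal/mol; a lower member is named in the gas phase in 26 pairs; in the conductor-like model of acetonitrile that member stays lower in 25, gives way in none, and the call is too close in 1; this pair is part of that count.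

Looking ahead to the next pair of this class, the difference in the conductor-like model of acetonitrile can be put equal to the one in the gas phase, a rule that is off by 0.5 kcal/mol or less eight times out of ten; the ranking is kept in 25 of 26 ranked pairs; one reaction energy alone shifts by 1.8 kcal/mol in the median, at least double the 0.2 kcal/mol of a difference; what is measured is the change of medium, not the error of the continuum model.

Held against that rule, this pair's difference changes by 0.1 kcal/mol, within the rule's 0.5 kcal/mol; the methyl member stays the lower member, in the gas phase and in the conductor-like model of acetonitrile.

How often such an estimate holds was counted on some computed cases of the class; for further cases it may hold less often.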